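Two bonds have to be made in `CC/[CH:5]=[N+:1](/C)[O-:9].COC(=O)OC[C:4]#[CH:6]>>CC[C@H:5]1[N:1](C)[O:9][C:4](COC(=O)OC)=[CH:6]1`: C5-C6 and O9-C4. One partner carries the carbon-nitrogen double bond C5-N1, with an ethyl group on C5, a methyl group on N1, and the formally negative oxygen O9 attached to the formally positive N1. The other partner is a terminal alkyne: C6 bears a hydrogen, and C4 bears the methylene group that leads through oxygen to the methyl carbonate. The terminal carbon C6 thus joins C5, and the substituted carbon C4 joins O9. C5-N1 drops to a single bond, and C6-C4 drops to a double bond. The drawn product holds a five-membered ring of C5, N1, O9, C4 and C6, with the ethyl group on C5 and the carbonate chain on C4.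

The step drawn here, read from left to right, is a 1,3-dipolar cycloaddition of a nitrone to an alkyne.

The saddle point of this step and the minima on both sides were optimised at B3LYP-D3(BJ)/def2-SVP, and at the saddle point the reacting atoms form a ring of five atoms. Every other level here is a single point on those structures. What does each of these levels do to the barrier, and how high does the barrier then stand? Here the level is B3LYP-D3(BJ)/def2-SVP in the gas phase, energies are told in electronic energy and a barrier is measured from the separated molecules, save where something else is named.

The shifts come one level at a time, and the series opens with a second level built on the functional of the geometry. Here, going from B3LYP-D3(BJ)/def2-SVP to B3LYP/6-31G(d)//B3LYP-D3(BJ)/def2-SVP, in electronic energy in the gas phase, raises the barrier, counted from the separated molecules, by 5.9 kcal/mol (this shift includes the effect of dropping the dispersion correction). Two levels then share one functional and differ in basis set. For the first of the pair, going from B3LYP-D3(BJ)/def2-SVP to M06-2X/6-311+G(d,p)//B3LYP-D3(BJ)/def2-SVP, in electronic energy in the gas phase, raises the barrier, counted from the separated molecules, by 4.5 kcal/mol. For the second, going from B3LYP-D3(BJ)/def2-SVP to M06-2X/def2-TZVP//B3LYP-D3(BJ)/def2-SVP, in electronic energy in the gas phase, raises the barrier, counted from the separated molecules, by 6.4 kcal/mol. The series closes with a third functional, and going from B3LYP-D3(BJ)/def2-SVP to ωB97X-D/6-311+G(d,p)//B3LYP-D3(BJ)/def2-SVP, in electronic energy in the gas phase, raises the barrier, counted from the separated molecules, by 5.6 kcal/mol.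

The barriers themselves come next, in the same order of levels, with the level of the geometry at the head of the list. Keeping the structures of the saddle point and of the minima on both sides as B3LYP-D3(BJ)/def2-SVP gave them, the barrier in electronic energy above the separated molecules in the gas phase is 5.5 kcal/mol at B3LYP-D3(BJ)/def2-SVP, 11.4 kcal/mol at B3LYP/6-31G(d), 10.0 kcal/mol at M06-2X/6-311+G(d,p), 11.9 kcal/mol at M06-2X/def2-TZVP and 11.1 kcal/mol at ωB97X-D/6-311+G(d,p).

What remains open is the energy between the two ends of the step, the ring product against the separated nitrone and alkyne. The level of the geometry yields a -51.8 kcal/mol reaction energy between the separate, relaxed molecules of the two sides, in electronic energy at B3LYP-D3(BJ)/def2-SVP in the gas phase. The series then opens with a -46.7 kcal/mol reaction energy between the separate, relaxed molecules of the two sides, in electronic energy at B3LYP/6-31G(d)//B3LYP-D3(BJ)/def2-SVP in the gas phase. The pair with the shared functional has a -50.8 kcal/mol reaction energy between the separate, relaxed molecules of the two sides, in electronic energy at M06-2X/6-311+G(d,p)//B3LYP-D3(BJ)/def2-SVP in the gas phase. Its second member has a -49.6 kcal/mol reaction energy between the separate, relaxed molecules of the two sides, in electronic energy at M06-2X/def2-TZVP//B3LYP-D3(BJ)/def2-SVP in the gas phase. The third functional closes the series with a -50.5 kcal/mol reaction energy between the separate, relaxed molecules of the two sides, in electronic energy at ωB97X-D/6-311+G(d,p)//B3LYP-D3(BJ)/def2-SVP in the gas phase.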